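`c1ccc(O[C:4]([CH:8]=[C:1]=[O:10])=[O:9])cc1.CC[CH:5]=[O:7]>>CC[C@@H:5]1[O:9][C:4](Oc2ccccc2)=[CH:8][C:1](=[O:10])[O:7]1`

`Cl[C:4]([CH:8]=[C:1]=[O:10])=[O:9].CC[CH:5]=[O:7]>>CC[C@H:5]1[O:9][C:4](Cl)=[CH:8][C:1](=[O:10])[O:7]1`

One class holds both reactions shown: taken from left to right as drawn, either one is a [4+2] cycloaddition of an alpha-oxoketene with a carbonyl compound to a 1,3-dioxin-4-one.

The single change between the two structures is the group on C4: a phenoxy group in the phenoxy member, a chlorine atom in the chloro member. On the left-hand side of each reaction stand two molecules, an alpha-oxoketene and propanal. In the alpha-oxoketene, C4 carries the varied group and a double bond to O9, and it is joined by a single bond to C8. C8 is doubly bonded to C1, the ketene carbon, which is also doubly bonded to O10. In propanal, C5 is doubly bonded to O7 and carries an ethyl group. On the right-hand side of each reaction stands one molecule, which contains a six-membered ring. In ring order, its atoms are C5, O9, C4, C8, C1 and O7. Two bonds are new in both members: O9-C5 and C1-O7. O9-C4, C8-C1 and C5-O7 are double on the left-hand side and single on the right-hand side, so one bond of each of these pairs is gone. C4-C8 is single on the left-hand side and double on the right-hand side. The varied group sits directly on C4 on both sides, and C4 is an atom whose bonds change. The phenoxy group is attached through its oxygen atom, and the chlorine atom is attached directly.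

Lower means further towards the negative; at 1.0 kcal/mol or less apart, two reaction energies are too close to call; either member's reaction energy is a difference between the separate, relaxed molecules of the two sides: right-hand side less left-hand side; the structures of reactants and products were optimised once, at B3LYP-D3(BJ)/def2-SVP, and both levels use them; the reaction energies compared are electronic ones, for the gas phase.

For the reaction energy at M06-2X/def2-TZVP the calculation returns -22.5 kcal/mol for the phenoxy member and -25.1 kcal/mol for the chloro member; the difference comes to 2.6 kcal/mol, and the lower value belongs to the chloro member.

At ωB97M-V/def2-TZVP the reaction energy of the phenoxy member is -21.1 kcal/mol and that of the chloro member -22.9 kcal/mol, so that the chloro member lies 1.8 kcal/mol lower.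

Run the chloro member's reaction forwards and the phenoxy member's backwards, on paper: the energy of that exchange is the chloro member's reaction energy less the phenoxy member's.

From M06-2X/def2-TZVP to ωB97M-V/def2-TZVP, +1.4 kcal/mol is the shift of the phenoxy member's reaction energy and +2.2 kcal/mol that of the chloro member's; that takes the difference from -2.6 kcal/mol to -1.8 kcal/mol: a change of 0.8 kcal/mol.

From 468 reactions of this class 824 pairs were formed and counted: a reaction energy shifts by 1.9 kcal/mol in the median, a difference by 0.3 kcal/mol (sizes only); eight in ten differences change by 0.5 kcal/mol at most; a lower member can be named at M06-2X/def2-TZVP in 567 pairs: at ωB97M-V/def2-TZVP the same member is lower in 527, the other in none, and the call is too close in 40; that count includes this pair.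

If a further pair from the class is to be judged, no correction is applied: the difference at M06-2X/def2-TZVP is taken over at ωB97M-V/def2-TZVP, and eight times out of ten that misses by 0.5 kcal/mol or less; of the 567 ranked pairs the ranking survives in 527; for a single reaction energy the median shift is 1.9 kcal/mol, two times the difference's 0.3 kcal/mol or more; the 0.5 kcal/mol reflects how the differences scatter, not how accurate either level is.

For this pair the rule is off by 0.8 kcal/mol, a miss outside the 0.5 kcal/mol that covers eight pairs in ten; at M06-2X/def2-TZVP as at ωB97M-V/def2-TZVP, the lower reaction energy belongs to the chloro member.

How often such an estimate holds was counted on some computed cases of the class; for further cases it may hold less often.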